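`COC(=O)[C:4]([C:1](C(C)=O)=[CH2:2])=[N+:9]=[N-:3]`

Notes on this step, for later. The diazo carbon C4 carries the ester group and is bonded to C1. C1 carries the acetyl group and is double-bonded to the methylene end C2. N9 sits on C4, and the terminal nitrogen N3 sits on N9. As drawn: `COC(=O)[C:4]([C:1](C(C)=O)=[CH2:2])=[N+:9]=[N-:3]>>COC(=O)[C:4]1=[C:1](C(C)=O)[CH2:2][N:3]=[N:9]1`. Reading the two sides, C2-N3 forms, C2-C1 and C4-N9 drop to single bonds and C1-C4 rises to a double bond. The product holds a five-membered ring.

The step drawn here, read from left to right, is a 1,5-electrocyclisation of a vinyldiazo compound to a 3H-pyrazole.

The forecaster reasoned that the ester group on C4 would stabilise the reactant and make N3 less nucleophilic. It reasoned that the acetyl group on C1 would make C2 a better acceptor for N3. The forecaster expected these two effects to partly cancel and the ring to close readily. For the energy of the step, the forecaster argued that the product would gain a carbon-nitrogen single bond. It thought that turning the diazo group into a cyclic azo linkage would be strongly favourable. It concluded that the step would run clearly downhill.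

Now the energies. Energies are given in electronic energy at ωB97M-V/def2-TZVP//B3LYP-D3(BJ)/def2-SVP in the gas phase, unless something else is named, and a barrier is counted from the reactant at its lowest located minimum. The calculation gives a 31.6 kcal/mol barrier in electronic energy above the reactant at its lowest located minimum at ωB97M-V/def2-TZVP//B3LYP-D3(BJ)/def2-SVP in the gas phase. The blind forecast of 18.0 kcal/mol for the barrier in electronic energy above the reactant at its lowest located minimum at ωB97M-V/def2-TZVP//B3LYP-D3(BJ)/def2-SVP in the gas phase came out 13.6 kcal/mol too low.

Next, the other kinds of energy. Adding the zero-point term yields a 29.9 kcal/mol barrier in electronic energy with zero-point energy above the reactant at its lowest located minimum at ωB97M-V/def2-TZVP//B3LYP-D3(BJ)/def2-SVP in the gas phase. For enthalpy, going from electronic energy to enthalpy at B3LYP-D3(BJ)/def2-SVP in the gas phase lowers the barrier, counted from the reactant at its lowest located minimum, by 2.0 kcal/mol. The harmonic free energy comes to a 30.7 kcal/mol barrier in free energy (harmonic, 1 atm) above the reactant at its lowest located minimum at ωB97M-V/def2-TZVP//B3LYP-D3(BJ)/def2-SVP in the gas phase.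

The treatment of low modes after Grimme puts each vibration's entropy between that of a harmonic oscillator and that of a free rotor, closer to the rotor the softer the vibration, while zero-point energy and enthalpy stay harmonic. This treatment yields a 30.2 kcal/mol barrier in free energy (low modes after Grimme, 1 atm) above the reactant at its lowest located minimum at ωB97M-V/def2-TZVP//B3LYP-D3(BJ)/def2-SVP in the gas phase. Then the standard state: the result there is a 30.2 kcal/mol barrier in free energy (low modes after Grimme, 1 M) above the reactant at its lowest located minimum at ωB97M-V/def2-TZVP//B3LYP-D3(BJ)/def2-SVP in the gas phase.

Now where the step leads. The smaller basis gives a reaction energy of -2.2 kcal/mol in electronic energy between the minima at the two ends of the path at B3LYP-D3(BJ)/def2-SVP in the gas phase. The step has a reaction energy of -7.9 kcal/mol in electronic energy between the minima at the two ends of the path at ωB97M-V/def2-TZVP//B3LYP-D3(BJ)/def2-SVP in the gas phase. It also has a reaction energy of -5.7 kcal/mol in electronic energy between the separate, relaxed molecules of the two sides at ωB97M-V/def2-TZVP//B3LYP-D3(BJ)/def2-SVP in the gas phase. The blind forecast of -28.0 kcal/mol for the reaction energy in electronic energy between the separate, relaxed molecules of the two sides at ωB97M-V/def2-TZVP//B3LYP-D3(BJ)/def2-SVP in the gas phase came out 22.3 kcal/mol too low.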